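`O=[C:7]1[CH2:4]/[C:3](=C\OC(F)(F)F)[O:8]1>>O=[C:7]=[O:8].FC(F)(F)OC=[C:3]=[CH2:4]`

`O=[C:7]1[CH2:4]/[C:3](=C\c2ccoc2)[O:8]1>>O=[C:7]=[O:8].C(c1ccoc1)=[C:3]=[CH2:4]`

The two reactions drawn here belong to one class: read from left to right, each is a loss of carbon dioxide from a 4-alkylidene beta-lactone to an allene.

The trifluoromethoxy member and the 3-furyl member share one reacting core, a four-membered ring of C7, C4, C3 and O8. C7 is the ring carbonyl carbon, C4 the ring methylene carbon, O8 the ring oxygen, and C3 the ring carbon that carries an exocyclic carbon-carbon double bond. In each reaction two ring bonds break, C4-C7 and O8-C3, and no bond forms between atoms that were apart. The other two ring bonds stay: C4-C3 rises to a double bond, and C7-O8 rises to a double bond. C7 keeps its carbonyl oxygen and, with O8, becomes carbon dioxide. C3 and C4 end up in the second product, an allene, with C3 as its central carbon and C4 as a methylene end. The one change lies on the outer carbon of the exocyclic double bond, which carries no label: the trifluoromethoxy member has a trifluoromethoxy group there, bound through its oxygen, and the 3-furyl member has a 3-furyl group, bound through a ring carbon. That outer carbon is bonded to C3, and it becomes the substituted end of the allene. The changed group therefore stands one atom removed from C3.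

One set of geometries, from B3LYP-D3(BJ)/def2-SVP, serves both kinds of energy, and the harmonic frequencies come from there too; at 1.0 kcal/mol or less a gap counts as too close to call; the level and the medium stay the same throughout: B3LYP-D3(BJ)/def2-SVP, in the gas phase; the zero of both barriers is the reactant at its lowest located minimum; for the free energies every molecule counts as an ideal gas at 1 atm and 298.15 K.

In electronic energy the calculation gives 52.3 kcal/mol for the trifluoromethoxy member and 48.8 kcal/mol for the 3-furyl member, a gap of 3.5 kcal/mol with the 3-furyl member as the lower.

The barriers in free energy are 48.8 kcal/mol for the trifluoromethoxy member and 44.7 kcal/mol for the 3-furyl member: the 3-furyl member has the lower barrier, by 4.1 kcal/mol.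

The change from electronic energy to free energy moves the trifluoromethoxy member's barrier by -3.5 kcal/mol and the 3-furyl member's by -4.1 kcal/mol; the gap between the two, counted as the 3-furyl member's barrier less the trifluoromethoxy member's, changes from -3.5 kcal/mol to -4.1 kcal/mol, by 0.6 kcal/mol.

With 48 pairs of 48 reactions of this class counted, a single barrier moves by a median of 4.0 kcal/mol, the gap of a pair by a median of 0.6 kcal/mol, signs left aside; eight of ten gaps stay within 0.8 kcal/mol; counted over the 35 pairs whose gap is called in electronic energy: the same order in free energy in 31, the other order in none, too close to call in 4; the count takes in this pair too.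

If a further pair of this class is in question, the gap in free energy is usually found within 0.8 kcal/mol of the gap in electronic energy; a barrier by itself moves by 4.0 kcal/mol in the median, at least twice as far as a gap (0.6 kcal/mol); none of these numbers says how accurate the harmonic treatment is.

With 0.6 kcal/mol, the move of this pair's gap lies within the allowance of 0.8 kcal/mol; the 3-furyl member has the lower barrier in electronic energy and in free energy alike: the order holds.

How often such an estimate holds was counted on some computed cases of the class; for further cases it may hold less often.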